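`FC(F)(F)[N+:6](=[O:7])[O-:8].FC(F)(F)[C:1]#[CH:2]`

Take the ring in which the bonds change: five atoms, with N6, O7 and O8 coming from the nitro group of `[O:7]=[N+:6]([O-:8])C(F)(F)F`, and C1 and C2 coming from the triple bond of `[CH:2]#[C:1]C(F)(F)F`. What do you have on the board? In the first partner, N6 carries a trifluoromethyl group and is bonded to both oxygens. As drawn, O7 is joined to N6 by a double bond and O8 by a single bond, with a positive formal charge on N6 and a negative one on O8. In the second partner, C1 carries the other trifluoromethyl group and C2 carries the hydrogen.

Now look at the product, `FC(F)(F)[C:1]1=[CH:2][O:7][N:6](C(F)(F)F)[O:8]1`. O7 is bonded to C2, O8 is bonded to C1, and N6 stays bonded to both oxygens, which closes the ring. C1 and C2 are joined by a double bond, N6 has single bonds to O7 and O8, and the formal charges are gone from the drawing. Two bonds form, then: O7-C2 and O8-C1.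

That leaves you with three questions. Where on the path does the transition state lie? How high is it? And do O7-C2 and O8-C1 change together, or one after the other?

You need two conventions to read the path. Unless something else is named, an energy here is an electronic energy at B3LYP-D3(BJ)/def2-SVP in the gas phase, and a barrier is counted from the complex of the two partners. Also, bond orders are Wiberg bond orders in the IAO basis.

Start at the reactant end and keep your eye on the two gaps between oxygen and carbon. 5% into the stretch of the path in which the bonds change, the electronic energy at B3LYP-D3(BJ)/def2-SVP in the gas phase stands at 10.3 kcal/mol above the complex of the two partners; O7-C2 is 2.41 Å long (bond order 0.07), O8-C1 is 2.41 Å long (0.06).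

Next, move on to the top of the path. Where does it lie? In the calculation, the transition state comes at 51% of the stretch of the path in which the bonds change, and judged by how far the bond changes have come, the transition state is central. How high is that top? The saddle point stands at a 24.1 kcal/mol barrier in electronic energy above the complex of the two partners at B3LYP-D3(BJ)/def2-SVP in the gas phase. Beside it stands a 27.8 kcal/mol barrier in electronic energy above the complex of the two partners at ωB97M-V/def2-TZVP//B3LYP-D3(BJ)/def2-SVP in the gas phase.

What about the two new bonds at that saddle point? At the transition state, O7-C2 and O8-C1 are about equally far along. And over the whole stretch? Along the path O7-C2 and O8-C1 change together. And each bond on its own? O7-C2 reaches half of its change at 57% of the stretch of the path in which the bonds change, and O8-C1 reaches half of its change at 58% of that stretch. How many stages are there, then? The path has a single stage.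

Now walk on to the product end of the path and look at the same two bonds once more, with the closed ring in view. 98% into the stretch of the path in which the bonds change, the electronic energy at B3LYP-D3(BJ)/def2-SVP in the gas phase stands at 13.3 kcal/mol below the complex of the two partners; O7-C2 is 1.45 Å long (bond order 0.98), O8-C1 is 1.50 Å long (0.92).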